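Note to self: read the structures before touching any energy. In `CC(=O)[C:1]#[N+:2][O-:3]` a methyl group is bonded to a ketone carbonyl, and that carbonyl carbon is bonded to C1, so the acetyl group sits directly on the reacting carbon. C1 is triply bonded to N2, N2 carries the formal plus charge, and O3 at the end of the chain carries the formal minus charge. The other partner, `N#C[C:8]1=[CH:7]CCC1=O`, is a five-membered ring with one carbon-carbon double bond and one ketone. The double bond joins C8 and C7. C8 bears the cyano group and is also bonded to the ring ketone carbon. C7 bears one hydrogen and a ring methylene. So the two ends of the double bond are quite different as drawn: one holds two carbon substituents besides C7, the other holds a hydrogen and one carbon.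

With labels on the reacting atoms, the whole change is `CC(=O)[C:1]#[N+:2][O-:3].N#C[C:8]1=[CH:7]CCC1=O>>CC(=O)[C:1]1=[N:2][O:3][C@@H:7]2CCC(=O)[C@:8]12C#N`.

Reading across the arrow: the chain C1, N2, O3 has two ends, and each end picks up one carbon of the double bond. C1 bonds to C8, the carbon with the cyano group, and O3 bonds to C7, the carbon with the hydrogen. The new ring in the product holds C1, N2, O3, C7 and C8, five atoms in all, and it shares the C7 and C8 edge with the old carbocycle, which keeps its ketone. C8 now has four carbon neighbours: C1, C7, the cyano carbon and the ketone carbon. The acetyl group stays on C1, which keeps a double bond to N2. At the transition state the reacting atoms form a ring of five atoms.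

No structure was relaxed in a solvent: each number there rests on single points at the gas-phase geometries and is set against the gas phase; energies are electronic, at B3LYP-D3(BJ)/def2-SVP, the barrier counted from the complex of the two partners; 0.5 kcal/mol or less counts as about the same. The calculation gives this cycloaddition a barrier of 17.1 kcal/mol in the gas phase. Acetonitrile lowers the barrier by 0.7 kcal/mol in the conductor-like model and lowers it by 0.3 kcal/mol in SMD: the second counts as about the same as in the gas phase. Toluene lowers the barrier by 0.4 kcal/mol in the conductor-like model and raises it by 0.7 kcal/mol in SMD: the first counts as about the same as in the gas phase. In the conductor-like model the barrier comes out about the same in acetonitrile and in toluene: 0.3 kcal/mol apart. The charges are IAO charges. The labelled atoms are C1, N2 and O3 of the chain bearing the acetyl group and C7 and C8 of the ring double bond; C1-C8 and O3-C7 are the new bonds, C1-N2 drops to a double bond and C8-C7 drops to a single bond. At the transition state the labelled atoms bear 0.20 e less charge, signs aside, than at the reactant end of the path. In every 100 steps computed alike whose labelled atoms bear over 0.10 e less charge, signs aside, at the transition state, acetonitrile in the conductor-like model lowers the barrier in 31, raises it in 33 and leaves it about the same in 36: this step belongs to the 31 with the lower barrier; in SMD acetonitrile leaves this step's barrier about the same.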